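Student: How high is the barrier of this step, and how much does that number depend on the level of theory?

Tutor: Let us begin with the drawing, and only then turn to energies: `C[C:5](CC(F)(F)F)([CH3:9])[N+:7](C)(C)[O-:2]>>C[C:5](CC(F)(F)F)=[CH2:9].C[N:7](C)[OH:2]`. Look at the left side. N7 bears the formal positive charge and carries two methyl groups. It is also bonded to O2, which bears the formal negative charge, and to C5. C5 is a fully substituted carbon: besides N7 it holds an unlabelled methyl group, a methylene group that leads on to the trifluoromethyl group, and the methyl carbon C9. One hydrogen of C9 is named H9.

Now compare the right side. H9 has gone from C9 to O2, so H9-O2 forms and H9-C9 breaks. C5-N7 breaks as well, which leaves two separate molecules, and C9-C5 rises to a double bond. As drawn, from left to right, this step is a Cope elimination.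

The saddle point and the minima on both sides were optimised at B3LYP-D3(BJ)/def2-SVP. The other two levels, B3LYP/def2-SVP and ωB97X-D/def2-SVP, are single points on those geometries. So there are two open questions. What does each change of level do to the barrier? And how high is the barrier at each level? For what comes next, unless the sentence names something else, read every energy as electronic energy at B3LYP-D3(BJ)/def2-SVP in the gas phase and every barrier as measured from the reactant at its lowest located minimum.

Take the changes one at a time, beginning with the dispersion term. At B3LYP-D3(BJ)/def2-SVP, in electronic energy, the D3(BJ) dispersion term raises the barrier, counted from the reactant at its lowest located minimum, by 1.5 kcal/mol. The third level is the next one to ask about. Going from B3LYP-D3(BJ)/def2-SVP to ωB97X-D/def2-SVP//B3LYP-D3(BJ)/def2-SVP, in electronic energy in the gas phase, raises the barrier, counted from the reactant at its lowest located minimum, by 5.5 kcal/mol.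

With those changes in hand, we can read the barriers themselves. Keeping the structures of the saddle point and of the minima on both sides as B3LYP-D3(BJ)/def2-SVP gave them, the barrier in electronic energy above the reactant at its lowest located minimum in the gas phase is 15.8 kcal/mol at B3LYP-D3(BJ)/def2-SVP, 14.3 kcal/mol at B3LYP/def2-SVP and 21.3 kcal/mol at ωB97X-D/def2-SVP.

You may also ask about the two ends of the step, taken apart from the saddle point. The step comes with a reaction energy of 3.6 kcal/mol at B3LYP-D3(BJ)/def2-SVP in the gas phase, in electronic energy, between the separate, relaxed molecules of the two sides. Beside that stands a reaction energy of -6.4 kcal/mol at B3LYP/def2-SVP//B3LYP-D3(BJ)/def2-SVP in the gas phase, in electronic energy, between the separate, relaxed molecules of the two sides. The last figure is a reaction energy of 5.0 kcal/mol at ωB97X-D/def2-SVP//B3LYP-D3(BJ)/def2-SVP in the gas phase, in electronic energy, between the separate, relaxed molecules of the two sides.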